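Let's start with what you can read straight off the drawing: `O=[N+]([O-])c1ccc([C:4](=[O:2])[SiH3:9])cc1>>O=[N+]([O-])c1ccc([C:4][O:2][SiH3:9])cc1`. As drawn, from left to right, this step is a 1,2-shift of silicon from carbon to oxygen in an acylsilane. What sits on C4 in the reactant? Three things: O2, joined by a double bond; Si9, joined by a single bond; and a benzene ring, joined through one of its carbons. C4 bears no hydrogen. Si9 carries three hydrogens besides C4, and O2 carries nothing beyond C4. What sits further out? The ring has six carbons, and para to the carbon that holds C4 stands a nitro group, drawn with a positive nitrogen and a negative oxygen, so the molecule as a whole has no net charge.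

Which bonds change? Take them by their labels. Si9-O2 forms, between two atoms that are each attached to C4 in the reactant and are not bonded to each other there. Si9-C4 breaks. C4-O2 drops to a single bond. What stays as it was? The nitro group, the six-membered ring, the bond from C4 to that ring and the three silicon-hydrogen bonds are drawn alike on both sides.

And the product? It is a carbene: C4 now bears two substituents, the ring and O2, while O2 links C4 and Si9 through two single bonds. The silyl group now sits on oxygen. Gas phase, electronic energies, barriers from the reactant at its lowest located minimum; the geometries come from B3LYP-D3(BJ)/def2-SVP. Between B3LYP-D3(BJ)/def2-SVP and ωB97M-V/def2-TZVP this step's barrier moves by -6.7 kcal/mol: from 36.1 kcal/mol to 29.4 kcal/mol. Of its class 41 steps are computed alike: for them that move has a median of -6.8 kcal/mol, and eight of ten lie between -7.7 kcal/mol and -6.7 kcal/mol: this step lies at the upper edge of that span. The barrier at B3LYP-D3(BJ)/def2-SVP with the class's median added came within 0.9 kcal/mol of the barrier at ωB97M-V/def2-TZVP in eight of ten or more of these steps: allow for as much on a next step of the class. On this step itself 36.1 kcal/mol with the median added gives 29.3 kcal/mol, 0.1 kcal/mol from the 29.4 kcal/mol at ωB97M-V/def2-TZVP: within that allowance; with nothing added the two barriers lie 6.7 kcal/mol apart; this step is itself among the 41 steps counted.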